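`FC(F)[C@@:9]12O[C@@H:1]([CH:4]=[CH:3]1)[C:2](C(F)(F)F)=[C:6]2C(F)(F)F>>FC(F)[c:9]1o[cH:1][c:2](C(F)(F)F)[c:6]1C(F)(F)F.[CH:3]#[CH:4]`

`Fc1cccc([C@:9]23O[C@H:1]([CH:4]=[CH:3]2)[C:2](C(F)(F)F)=[C:6]3C(F)(F)F)c1>>Fc1cccc(-[c:9]2o[cH:1][c:2](C(F)(F)F)[c:6]2C(F)(F)F)c1.[CH:3]#[CH:4]`

Read from left to right, both reactions drawn here are of one class: each is a retro-Diels-Alder loss of an alkyne from a 7-oxanorbornadiene to a furan.

What stays the same in the difluoromethyl member and the 3-fluorophenyl member is the bicyclic core. The bridgehead carbons C9 and C1 are joined by three bridges: a ring oxygen, the two-carbon unit C3-C4, drawn as a double bond, and the two-carbon unit C6-C2, also drawn as a double bond. The carbons C9, C3, C4, C1, C2 and C6 make up a six-membered ring, which the oxygen spans between C9 and C1. C6 and C2 each carry a trifluoromethyl group, while C1, C3 and C4 each carry a hydrogen. In both reactions C9-C3 and C1-C4 break, and no new bond joins atoms that were apart. The oxygen stays bonded to C9 and C1. C9-C6 and C2-C1 each rise to a double bond, C6-C2 drops to a single bond, and C4-C3 rises to a triple bond. The one group that differs sits on C9: a difluoromethyl group in the difluoromethyl member, a 3-fluorophenyl group in the 3-fluorophenyl member. It is therefore attached directly to a reacting atom, the bridgehead at one end of the breaking bond C9-C3. The products are ethyne, from C3 and C4, and a furan whose ring consists of the oxygen, C9, C6, C2 and C1, with every substituent on those atoms kept.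

Two barriers that lie 1.0 kcal/mol or less apart count as too close to call; every barrier below is an electronic energy at B3LYP-D3(BJ)/def2-SVP; no structure is optimised anew in the solvent model: the geometries are the gas-phase ones; the two barriers have one kind of zero: the reactant at its lowest located minimum. For the difluoromethyl member the barrier in the gas phase is 37.0 kcal/mol, for the 3-fluorophenyl member it is 34.0 kcal/mol; the 3-fluorophenyl member's is the lower by 3.0 kcal/mol. In a conductor-like polarizable continuum model of toluene the calculation gives 36.9 kcal/mol for the difluoromethyl member and 34.1 kcal/mol for the 3-fluorophenyl member: the 3-fluorophenyl member has the lower one, by 2.8 kcal/mol. Set against the gas phase, the conductor-like model of toluene moves the difluoromethyl member's barrier by -0.1 kcal/mol and the 3-fluorophenyl member's by +0.1 kcal/mol; taken as the 3-fluorophenyl member's barrier less the difluoromethyl member's, the gap is -3.0 kcal/mol in the gas phase and -2.8 kcal/mol in the conductor-like model of toluene, a move of 0.2 kcal/mol. With 202 pairs of 157 reactions of this class counted, the sizes of the moves have these medians: 0.1 kcal/mol for a barrier, 0.1 kcal/mol for a gap; for eight of ten gaps the move is 0.2 kcal/mol or less; the order that is called in the gas phase, in 95 pairs, stands in the conductor-like model of toluene in 93, is turned round in none and is too close to call in 2; this pair is one of those counted. For a further pair of this class, the gap in the gas phase stands for the gap in the conductor-like model of toluene, give or take 0.2 kcal/mol in eight cases of ten; the barriers themselves move no further in this class: 0.1 kcal/mol in the median against 0.1 kcal/mol; these numbers leave aside how near the continuum model comes to the truth. With 0.2 kcal/mol, the move of this pair's gap lies within the 0.2 kcal/mol that eight of ten keep; the order of the two holds, with the 3-fluorophenyl member the lower in the gas phase as in the conductor-like model of toluene.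

How often such an estimate holds was counted on some computed cases of the class; for further cases it may hold less often.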